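Which bonds change in the rearrangement `COC/[CH:9]=[CH:3]/[CH2:2][CH2:1]/[CH:4]=[CH:8]/C>>COC[C@H:9]([C@H:8](C)[CH:4]=[CH2:1])[CH:3]=[CH2:2]`, and how high is its barrier?

The bond to be made is C8-C9 and the bond to be broken is C1-C2. Both are carbon-carbon single bonds: C1-C2 stands in the diene alone and C8-C9 in the product alone. Reading along the diene, C9 is double-bonded to C3, C3 is joined to the methylene carbon C2, C2 to the methylene carbon C1, C1 to C4, and C4 is double-bonded to C8. That chain holds six carbons. Its two ends, C8 and C9, are the atoms that bond to each other, and its middle bond, C1-C2, is the one that breaks. The double bonds change place as well. C3-C9 drops to a single bond, and so does C8-C4. C2-C3 rises to a double bond, and so does C4-C1. One bond forms, one breaks and four change order. No atom enters or leaves, so the product is an isomer of the diene. Both structures as drawn are open chains.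

The groups on the ends stay where they are. C9 carries the methoxymethyl group in both structures, and C8 carries the methyl group in both. The oxygen of the methoxymethyl group is bonded to none of the six carbons. Both double bonds of the diene are drawn trans. In the product, C8 and C9 are stereocentres, and each bears a vinyl group: C3 and C2 on C9, C4 and C1 on C8. C1 and C2 are now the methylene ends of those vinyl groups. All six changes belong to the same step, and at its saddle point the reacting atoms form a ring of six atoms in a boat shape.

No structure was relaxed in a solvent: each number there rests on single points at the gas-phase geometries and is set against the gas phase; energies are electronic, at B3LYP-D3(BJ)/def2-SVP, the barrier counted from the minimum at the reactant end of the path; 0.5 kcal/mol or less counts as about the same.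

The calculation finds a barrier of 41.9 kcal/mol in the gas phase.

In the conductor-like model acetonitrile lowers the barrier by 0.4 kcal/mol and toluene lowers it by 0.2 kcal/mol: both count as about the same as in the gas phase.

In SMD acetonitrile raises the barrier by 0.4 kcal/mol and toluene raises it by 1.0 kcal/mol: the first counts as about the same as in the gas phase.

The two continuum models part most for toluene: SMD gives a barrier 1.2 kcal/mol higher than the conductor-like model.

The charges are IAO charges.

The labelled atoms are, as drawn, the two methylene carbons C1 and C2, their alkene neighbours C3 and C4, and the outer alkene carbons C8 and C9, and the bonds that change at them are C8-C9, C1-C2, C4-C1, C2-C3, C8-C4 and C3-C9.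

The labelled atoms bear about as much charge, whatever its sign, at the transition state as at the reactant end of the path.

Of every 100 steps computed alike whose labelled atoms bear about as much charge, signs aside, at the transition state, acetonitrile in the conductor-like model lowers the barrier in 48, leaves it about the same in 35 and raises it in 17: this step is one of the 35 with about the same barrier; in SMD acetonitrile leaves this step's barrier about the same. B3LYP-D3(BJ)/def2-SVP puts this step's gas-phase barrier too low: on the same geometries ωB97M-V/def2-TZVP gives 49.8 kcal/mol.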